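Groups at the reacting atoms first, as drawn: `C[C:9](/[CH:3]=[C:1](/C1OCCO1)[CH:7]=[CH2:4])=[C:5]=O>>C[C:9]1=[CH:3][C:1](C2OCCO2)=[CH:7][CH2:4][C:5]1=O`. The step drawn here, read from left to right, is a six-electron ring closure of a dienylketene to a cyclohexa-2,4-dienone. On the left stands one open-chain molecule. C5 is the central carbon of the ketene and carries its oxygen. C9, right beside it, carries a methyl group, and C3 and C7 each carry one hydrogen. C4 is a terminal methylene, the open end of the vinyl group on C1. C1 also carries a cyclic acetal, attached through the acetal carbon. That acetal ring has five atoms, two of them oxygen. On the right stands one cyclic molecule, a ketone with C5 as its carbonyl carbon, and C4 is now a ring methylene bonded to it. The one new connection between atoms is C5-C4, which forms between the ketene carbon and the methylene end of the chain and closes the ring. No bond breaks in the drawing. Around the ring, C5-C9 drops to a single bond, C3-C1 drops to a single bond and C7-C4 drops to a single bond. C9-C3 rises to a double bond and C1-C7 rises to a double bond. Both reaction energies are differences between the reactant and the product, each at its lowest located minimum, product side less reactant side; the level is B3LYP-D3(BJ)/def2-SVP in the gas phase, for geometries and harmonic frequencies too; the class is one in which one molecule becomes another. This step's reaction energy is -31.1 kcal/mol in electronic energy and -29.7 kcal/mol with zero-point energy: a correction of +1.4 kcal/mol. Zero-point energy is what vibrations hold even at absolute zero; no molecule is gained or lost here, so the correction reflects stiffer or softer vibrations, not more or fewer of them. Taking every class together, over 14,077 computed steps in which one molecule becomes another, none larger than 26 non-hydrogen atoms, around a median of 0.0 kcal/mol, four in five of the corrections lie from -0.9 kcal/mol to +1.8 kcal/mol; so a step of no known class is estimated by its electronic reaction energy unchanged, with 1.8 kcal/mol as the margin. In this one class 127 steps are counted: median correction +1.8 kcal/mol, four fifths of them between +1.6 kcal/mol and +2.3 kcal/mol; this step's own correction lies under that range. To estimate the reaction energy with zero-point energy of a further step of this class, add 1.8 kcal/mol to its electronic reaction energy and allow 0.5 kcal/mol, as far as that range reaches from the median; such a margin covers the correction alone and says nothing of how accurate either reaction energy is. This step by the coarser rule: -31.1 kcal/mol unchanged, against -29.7 kcal/mol from the calculation, a gap of 1.4 kcal/mol, inside that rule's margin of 1.8 kcal/mol. By the class's rule the estimate is -31.1 kcal/mol plus 1.8 kcal/mol, or -29.3 kcal/mol: a gap of 0.4 kcal/mol to the computed -29.7 kcal/mol, inside that rule's margin of 0.5 kcal/mol; here the class's rule comes nearer; since the class's margin is the longer side of the class's range, a step beyond the end nearer the median can still lie inside that margin.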